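The forecaster could see the structures, the bonds that change, the level and the medium. It could see no number from the calculation. I begin in the same place, with the drawing alone. Here is the step: `COC(=O)[c:1]1[n:2][n:3][cH:8][n:4][n:11]1.COC[C:7]#[C:6]C>>COC[C:7]1=[C:6](C)[C@@:1]2(C(=O)OC)[N:2]=[N:3][C@@H:8]1[N:4]=[N:11]2`.

As drawn, from left to right, this step is a Diels-Alder reaction of an azine with an alkyne.

Partner A is `COC(=O)[c:1]1[n:2][n:3][cH:8][n:4][n:11]1`, which bears C1, N2, N3, N4, C8 and N11, and partner B is `C[C:6]#[C:7]COC`, which bears C6 and C7.

I read the drawing. Partner A is a six-membered ring of four nitrogens and two carbons. C1 carries the ester group. C8 carries a hydrogen. Partner B has a triple bond between C6 and C7. C6 carries the methyl group. C7 carries the methoxymethyl group. Two bonds form, C1-C6 and C8-C7. C1 and C8 stand opposite each other in the ring, so C6 and C7 bridge it. In the drawn product, C6-C7 is a double bond. N2-N3 and N11-N4 gain double-bond character.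

The forecaster reasoned that the ring would be the electron-poor partner. It thought the four ring nitrogens and the ester group should give the ring a low-lying empty orbital. The forecaster expected the alkyne to donate into that orbital. It judged an internal alkyne to be a stiffer partner than a terminal one. From these points the forecaster inferred a barrier height above the encounter complex. The forecaster judged C1-C6 the harder pairing, with the ester on C1 and the methyl group on C6. It expected C8-C7 to be the shorter forming bond, with C8 unsubstituted. It assumed an alkyne that would be slightly bent. From those lengths the forecaster concluded that the transition state would be central.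

Now I turn to the calculation. I need a footing for the energies. The setting, unless another is named: electronic energy, ωB97M-V/def2-TZVP//B3LYP-D3(BJ)/def2-SVP, the gas phase, with a barrier measured from the complex of the two partners.

How high is the climb? In the calculation, on the geometries optimised at B3LYP-D3(BJ)/def2-SVP, the saddle point's and those of the minima on both sides, the barrier in electronic energy above the complex of the two partners in the gas phase comes to 20.8 kcal/mol at B3LYP-D3(BJ)/def2-SVP, 21.1 kcal/mol at B3LYP/6-31G(d), 22.6 kcal/mol at M06-2X/def2-TZVP, 17.2 kcal/mol at PBE0-D3(BJ)/def2-TZVP and 22.6 kcal/mol at ωB97M-V/def2-TZVP. The blind forecast of 20.0 kcal/mol for the barrier in electronic energy above the complex of the two partners at ωB97M-V/def2-TZVP//B3LYP-D3(BJ)/def2-SVP in the gas phase lies 2.6 kcal/mol under the calculated value.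

What lies between the two ends? The path has a single stage. Across the step stands a reaction energy that comes to -32.6 kcal/mol in electronic energy between the minima at the two ends of the path at ωB97M-V/def2-TZVP//B3LYP-D3(BJ)/def2-SVP in the gas phase.

Now the saddle point itself. The optimised structure has a single imaginary frequency of 388i cm-1. Of the stretching of the two forming bonds in the imaginary mode, C1-C6 makes up 33%.

I go through the geometry bond by bond. I take C1-C6 next. The computed structure has a C1-C6 distance of 2.39 Å at the transition state. The forecast of 2.31 Å for C1-C6 is 0.08 Å shorter than the calculated value and counts as a hit.

Now the partner bond. There I find a C8-C7 distance of 2.07 Å. The forecast of 2.20 Å for C8-C7 is 0.13 Å longer than the calculated value and counts as a hit.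

Where do the two bonds settle? I read a C1-C6 distance of 1.51 Å at the product end of the path and a C8-C7 distance of 1.49 Å.

Now the electrons. I compare the frontier orbitals of the two partners. The gap from the HOMO of partner B to the LUMO of partner A at B3LYP-D3(BJ)/def2-SVP, 3.6 eV, is smaller than the gap from the HOMO of partner A to the LUMO of partner B at B3LYP-D3(BJ)/def2-SVP, 7.7 eV.

Charge comes next, and I fix what the word means. Charges are IAO charges and bond orders are Wiberg bond orders in the IAO basis, at B3LYP-D3(BJ)/def2-SVP. Partner B has given up 0.16 e of charge at the transition state. Partner A has taken up 0.16 e of charge at the transition state.

Then the cost of reshaping each molecule. The electronic distortion energy of partner B at B3LYP-D3(BJ)/def2-SVP in the gas phase, 12.4 kcal/mol, is smaller than that of partner A, 17.3 kcal/mol. Set against it I have an electronic interaction energy of -21.1 kcal/mol between the two distorted partners at the transition state at B3LYP-D3(BJ)/def2-SVP in the gas phase.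

Now the two nitrogen pairs in the ring. The saddle point shows an N2-N3 bond order of 1.59 at the transition state and an N11-N4 bond order of 1.59.

My last question: how far have the new bonds come? The structure has a C1-C6 bond order of 0.23 and a C8-C7 bond order of 0.37. C1-C6 stands at 22% of its change in bond order. C8-C7 stands at 36% of its change in bond order. On average the two forming bonds stand at 29% of their change in bond order. The blind forecast that the transition state would be central does not hold: this is an early transition state.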